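`C[C:4]([CH3:2])=[CH:5][CH-:7][N+:6]#[C:3]C#N>>C[C:4](=[CH2:2])/[CH:5]=[CH:7]\[N:6]=[CH:3]\C#N`

`C[C:4]([CH3:2])=[CH:5][CH-:7][N+:6]#[C:3]C(F)(F)F>>C[C:4](=[CH2:2])/[CH:5]=[CH:7]\[N:6]=[CH:3]\C(F)(F)F`

The two reactions drawn here belong to one class: read from left to right, each is a [1,6] shift of hydrogen from a methyl group, cis to the dipole on the far carbon of the vinyl group, to the nitrile carbon of a C-vinyl nitrile ylide, giving a 2-azatriene.

The single change between the two structures is the group on C3: a cyano group in the cyano member, a trifluoromethyl group in the trifluoromethyl member. The rest of the drawing is the same in both. Each reactant is an open chain. C4 carries two methyl groups, one of which is C2, and a double bond to C5. C5 is bonded to C7, the carbon with the formal negative charge. C7 is bonded to N6, the nitrogen with the formal positive charge, and N6 has a triple bond to C3. In both members one bond forms and one breaks: H2 moves from the methyl carbon C2 to C3, so H2-C2 breaks and H2-C3 forms. The changed group sits directly on C3, an atom that gains a bond. Along the chain, C2-C4 rises to a double bond, C4-C5 drops to a single bond and C5-C7 rises to a double bond, while the link between N6 and C3 is drawn double in the product. Each product is an uncharged open chain with three double bonds separated by single bonds, and C3 holds the former H2 and the changed group.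

Two barriers that lie 1.0 kcal/mol or less apart count as too close to call; electronic energy and the level B3LYP-D3(BJ)/def2-SVP apply to every barrier here; no structure is optimised anew in the solvent model: the geometries are the gas-phase ones; either member's barrier starts from the reactant at its lowest located minimum.

In the gas phase, the cyano member has a barrier of 13.5 kcal/mol and the trifluoromethyl member one of 14.1 kcal/mol; at 0.6 kcal/mol apart the two are too close to call.

In a conductor-like polarizable continuum model of toluene the barrier is 14.1 kcal/mol for the cyano member and 15.2 kcal/mol for the trifluoromethyl member; the cyano member's is the lower by 1.1 kcal/mol.

Set against the gas phase, the conductor-like model of toluene moves the cyano member's barrier by +0.6 kcal/mol and the trifluoromethyl member's by +1.1 kcal/mol: the gap (the trifluoromethyl member's barrier less the cyano member's) goes from +0.6 kcal/mol to +1.1 kcal/mol and so moves by 0.5 kcal/mol.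

Over 123 counted pairs, made of 113 reactions of this class, the same change of medium moves a barrier by 0.6 kcal/mol in the median and a pair's gap by 0.1 kcal/mol, sizes without sign; eight of ten gaps move by 0.3 kcal/mol or less; of the 40 pairs with a called gap in the gas phase the order is the same in the conductor-like model of toluene for 35, the other way round for none and too close to call for 5; the class's count takes in this pair too.

As for a further pair of this class, carry the gap over from the gas phase to the conductor-like model of toluene unchanged and allow 0.3 kcal/mol, which covers eight cases of ten; a single barrier is another matter: its median move, 0.6 kcal/mol, is at least twice the gap's, 0.1 kcal/mol; the 0.3 kcal/mol comes from the spread of the gaps' moves and says nothing of the error of the continuum model.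

The gap of this pair moves by 0.5 kcal/mol, which lies beyond the 0.3 kcal/mol that covers eight cases of ten; the order of the two is too close to call in the gas phase and called in the conductor-like model of toluene, with the cyano member the lower.

How often such an estimate holds was counted on some computed cases of the class; for further cases it may hold less often.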